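`CC(=O)[C:9]#[N+:4][S-:5].CO[C@@H](C)[CH:1]=[O:8]`

An acetyl group sits on C9, the carbon end of the chain C9, N4, S5 in the nitrile sulfide `CC(=O)[C:9]#[N+:4][S-:5]`, where N4 carries a formal positive charge and S5 a formal negative charge. The partner, `CO[C@@H](C)[CH:1]=[O:8]`, is an aldehyde whose carbonyl carbon C1 stands next to a stereocentre bearing a methoxy group and a methyl group. The product, `CO[C@@H](C)[C@@H:1]1[S:5][N:4]=[C:9](C(C)=O)[O:8]1`, is one molecule with a five-membered ring of two carbon atoms, one oxygen atom, one nitrogen atom and one sulfur atom. The step drawn here, read from left to right, is a 1,3-dipolar cycloaddition of a nitrile sulfide to a carbonyl group. Two bonds form: C9-O8 joins the nitrile sulfide's carbon to the carbonyl oxygen, and S5-C1 joins its sulfur to the carbonyl carbon. The ring runs C1, S5, N4, C9, O8. The O8-C1 double bond of the aldehyde drops to a single bond, and C9-N4, drawn as a triple bond in the reactant, is a double bond in the product. No atom leaves: the product holds every atom of both reactants, and it is drawn with no formal charges. C1 is bonded to both O8 and S5 and is a stereocentre in the product, drawn with one defined configuration. In this class two molecules become one; a reaction energy here is the product side's energy less the reactant side's, taken between the separate, relaxed molecules of the two sides; geometries, harmonic frequencies and energies are all computed at B3LYP-D3(BJ)/def2-SVP in the gas phase. The correction of this step is +4.1 kcal/mol: its reaction energy is -37.8 kcal/mol in electronic energy and -33.7 kcal/mol with zero-point energy. Every vibration keeps some energy even at absolute zero, its zero-point energy; two molecules end as one, so free motion has turned into further vibrations, and the product side holds more zero-point energy. Class aside, over 22,029 computed steps in which two molecules become one, none larger than 28 non-hydrogen atoms, around a median of +4.5 kcal/mol, four in five of the corrections lie from +3.4 kcal/mol to +5.6 kcal/mol; so a step of no known class is estimated by its electronic reaction energy plus 4.5 kcal/mol, with 1.1 kcal/mol as the margin. That count is mostly of cycloadditions, though, and a whole class of any kind can lie outside its margin. In this one class 63 steps are counted: median correction +3.7 kcal/mol, four fifths of them between +3.1 kcal/mol and +4.6 kcal/mol; this step lies inside that range. For a further step of the class: add 3.7 kcal/mol to its electronic reaction energy to obtain the one with zero-point energy; margin 0.9 kcal/mol, that range's farthest reach from its median; neither margin says how accurate a reaction energy is at this level: each measures the spread of the correction. This step by the coarser rule: -33.3 kcal/mol, against -33.7 kcal/mol from the calculation, a gap of 0.4 kcal/mol, inside that rule's margin of 1.1 kcal/mol. The class's rule, worked likewise: -37.8 kcal/mol plus 3.7 kcal/mol gives -34.1 kcal/mol, 0.4 kcal/mol from the computed -33.7 kcal/mol, inside the class's margin of 0.9 kcal/mol; on this step neither rule is the closer. This step's electronic reaction energy is better taken from ωB97M-V/def2-TZVP, which on the same geometries gives -45.8 kcal/mol.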